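`Fc1c(F)c(F)c([C:10]([CH:9]=[C:2]=[O:7])=[O:5])c(F)c1F.[CH:1]#[CH:4]>>Fc1c(F)c(F)c(-[c:10]2[cH:9][c:2](=[O:7])[cH:4][cH:1][o:5]2)c(F)c1F` and `CC(=O)OC[C:10](=[O:5])[CH:9]=[C:2]=[O:7].[CH:1]#[CH:4]>>CC(=O)OC[c:10]1[o:5][cH:1][cH:4][c:2](=[O:7])[cH:9]1`.

One class holds both reactions shown: taken from left to right as drawn, either one is a [4+2] cycloaddition of an alpha-oxoketene with an alkyne to a 4H-pyran-4-one.

The single change between the two structures is the group on C10: a pentafluorophenyl ring in the pentafluorophenyl member, an acetoxymethyl group in the acetoxymethyl member. In the pentafluorophenyl member a ring carbon is bonded to C10, and the five fluorines stand further off on that ring. In the acetoxymethyl member a methylene carbon is bonded to C10, and the ester oxygen and the acetyl carbonyl stand further off.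

On the left-hand side of each reaction stand two molecules: the alpha-oxoketene that carries the group, and the alkyne, whose two carbons are C1 and C4. In the alpha-oxoketene, C10 holds O5 as a carbonyl oxygen, and C9 links C10 to C2, the ketene carbon that bears O7. The right-hand side holds one molecule, built on a six-membered ring with one oxygen in it. That ring runs O5, C1, C4, C2, C9, C10 and back to O5, and O7 stands on C2 as a carbonyl oxygen.

The same changes apply to both members. Two bonds form: O5-C1 and C2-C4. No bond breaks outright. C10 carries the group on both sides and is itself an atom whose bonds change, and on the right-hand side it is the ring atom next to O5 and C9. O5-C10 drops to a single bond, and C10-C9 rises to a double bond. C9-C2 drops to a single bond. C1-C4, a triple bond on the left-hand side, is a double bond on the right-hand side.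

Which member has the lower, that is the more negative, reaction energy is said only for differences above 1.0 kcal/mol; in the solvent model no structure is relaxed again: reactants and products stand as optimised in the gas phase; a reaction energy is, for both members, the difference between the separate, relaxed molecules of the two sides, left-hand side subtracted from right-hand side; what is compared throughout is the electronic reaction energy at B3LYP-D3(BJ)/def2-SVP.

In the gas phase, -64.6 kcal/mol is computed as the reaction energy of the pentafluorophenyl member, -61.4 kcal/mol as that of the acetoxymethyl member: a difference of 3.2 kcal/mol, and the pentafluorophenyl member lies lower.

In a conductor-like polarizable continuum model of acetonitrile the reaction energy of the pentafluorophenyl member is -63.5 kcal/mol and that of the acetoxymethyl member -61.0 kcal/mol, so that the pentafluorophenyl member lies 2.5 kcal/mol lower.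

The difference, the acetoxymethyl member's reaction energy less the pentafluorophenyl member's, is itself a reaction energy: that of a formal exchange, the acetoxymethyl member's reaction run forwards and the pentafluorophenyl member's run backwards.

On going from the gas phase to the conductor-like model of acetonitrile the reaction energy of the pentafluorophenyl member shifts by +1.1 kcal/mol, the one of the acetoxymethyl member by +0.4 kcal/mol; the difference reads +3.2 kcal/mol in the gas phase and +2.5 kcal/mol in the conductor-like model of acetonitrile and so changes by 0.7 kcal/mol.

The count for this class covers 333 pairs built from 229 reactions: a reaction energy shifts by 0.9 kcal/mol in the median, a difference by 0.4 kcal/mol (sizes only); eight in ten differences change by 1.1 kcal/mol at most; ranking is possible in the gas phase for 217 pairs: in the conductor-like model of acetonitrile the ranking comes out the same in 196, opposite in 1, too close to call in 20; this pair was itself counted.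

In the case of one more pair from this class, the difference in the conductor-like model of acetonitrile can be put equal to the one in the gas phase, a rule that is off by 1.1 kcal/mol or less eight times out of ten; the lower member stays the lower in 196 of 217 pairs that can be ranked; the 0.4 kcal/mol of a difference compares with 0.9 kcal/mol for a reaction energy on its own: at least double; the 1.1 kcal/mol reflects how the differences scatter, not how accurate the continuum model is.

In this pair the difference changes by 0.7 kcal/mol, within the rule's 1.1 kcal/mol; the ranking is the same both times: the pentafluorophenyl member lies lower in the gas phase and in the conductor-like model of acetonitrile.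

How often such an estimate holds was counted on some computed cases of the class; for further cases it may hold less often.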